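Bonds to make and to break, read off the drawing `CC(=O)[C:9]#[N+:7][O-:3].CC(=O)[C:4]#[CH:8]>>CC(=O)[c:9]1[n:7][o:3][c:4](C(C)=O)[cH:8]1`: C9-C8 and O3-C4 are the two to make, and none has to break outright. As drawn, from left to right, this step is a 1,3-dipolar cycloaddition of a nitrile oxide to an alkyne.

Now the partners, one at a time. The nitrile oxide `CC(=O)[C:9]#[N+:7][O-:3]` is an open chain: an acetyl group on C9, C9 triple-bonded to N7, and N7 singly bonded to O3. N7 carries the formal plus charge and O3 the formal minus charge. C9 and O3 are the two ends of this chain, and each end gets a new bond. The alkyne `[CH:8]#[C:4]C(C)=O` has a triple bond between C4 and C8. C4 carries an acetyl group and C8 carries one hydrogen, the alkyne being terminal.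

The labels need care here. The carbon end of the nitrile oxide, C9, bonds to C8, the alkyne carbon with the hydrogen. The oxygen end, O3, bonds to C4, the alkyne carbon with the acetyl group. This is the one pairing drawn.

Next, the bonds already there. With the product ring written in alternating bonds, C9-N7 drops to a double bond. C8-C4 drops to a double bond as well. N7-O3 is drawn as a single bond on both sides, so the drawing itself shows no change there.

At the saddle point, the five reacting atoms C9, N7, O3, C4 and C8 form a ring.

The product `CC(=O)[c:9]1[cH:8][c:4](C(C)=O)[o:3][n:7]1` is new in one thing: a ring of five atoms, with nitrogen and oxygen directly bonded and closed by the new bonds C9-C8 and O3-C4. C9 and C4 each bear an acetyl group, C8 bears its hydrogen and stands between them, and the formal charges on N7 and O3 are gone.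

Both barriers count from the separated molecules, at B3LYP-D3(BJ)/def2-SVP, with geometries and harmonic frequencies of that level, as ideal gases at 298.15 K and 1 atm each; in this class two molecules meet at the saddle point. The Gibbs free energy of activation is the electronic barrier plus the changes in zero-point energy and thermal enthalpy, plus the entropy term, which is minus the temperature times the change in entropy. The barrier goes from 2.7 kcal/mol in electronic energy to 15.6 kcal/mol in free energy: by +12.9 kcal/mol. Two molecules become one unit at the saddle point, so free motion turns into vibration: the entropy term alone comes to +12.7 kcal/mol. Four in five of 118 counted reactions of the class show a correction from +11.8 kcal/mol to +15.2 kcal/mol, median +13.4 kcal/mol; here it lies inside that range. A margin of 1.8 kcal/mol around the electronic barrier plus 13.4 kcal/mol took in at least four in five of these reactions: keep it for a further reaction. This reaction's own sum, 16.1 kcal/mol, misses the computed 15.6 kcal/mol by 0.5 kcal/mol: inside the margin.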